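`FC(F)(F)[C:1]([CH:9]=[CH2:5])=[CH2:7].Fc1cccc(C[CH:6]=[O:4])c1`

I start with the atoms that react. C1 carries the trifluoromethyl group. Its neighbours are the methylene end C7 and C9, which bears one hydrogen and leads on to the second methylene end, C5. In the other molecule C6 is the aldehyde carbon, double-bonded to O4. C6 also carries a methylene group, and that group leads to a fluorinated benzene ring.

I write the step out: `FC(F)(F)[C:1]([CH:9]=[CH2:5])=[CH2:7].Fc1cccc(C[CH:6]=[O:4])c1>>Fc1cccc(C[C@@H:6]2[CH2:7][C:1](C(F)(F)F)=[CH:9][CH2:5][O:4]2)c1`. The step drawn here, read from left to right, is a hetero-Diels-Alder reaction of a diene with a heterodienophile.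

Two bonds form: C7-C6 and C5-O4. The drawn product has a six-membered ring, and it holds O4, C6, C7, C1, C9 and C5. C1-C9 rises to a double bond. C7-C1 drops to a single bond. C9-C5 drops to a single bond. C6-O4 drops to a single bond. The trifluoromethyl group stays on C1.

The saddle point and the minima on both sides were optimised at B3LYP-D3(BJ)/def2-SVP. Every other level is a single point on those structures. How high is this barrier? What does each other level do to it? What happens to the reaction energy?

Before any energy, a convention: unless something else is named, an energy here is an electronic energy at B3LYP-D3(BJ)/def2-SVP in the gas phase and a barrier is counted from the separated molecules.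

I take the levels one at a time. I begin with a change of basis set alone. With B3LYP-D3(BJ)/def2-SVP as the reference, B3LYP-D3(BJ)/6-31G(d)//B3LYP-D3(BJ)/def2-SVP moves the barrier, counted from the separated molecules, by no more than 0.6 kcal/mol, in electronic energy in the gas phase: the two values count as about the same. A further basis set comes next. With B3LYP-D3(BJ)/def2-SVP as the reference, B3LYP-D3(BJ)/def2-TZVP//B3LYP-D3(BJ)/def2-SVP gives a barrier, counted from the separated molecules, that is 4.7 kcal/mol higher, in electronic energy in the gas phase. Now I change the functional and the basis set in one move. With B3LYP-D3(BJ)/def2-SVP as the reference, M06-2X/6-31G(d)//B3LYP-D3(BJ)/def2-SVP gives a barrier, counted from the separated molecules, that is 3.0 kcal/mol higher, in electronic energy in the gas phase. Then comes a third functional, on the basis set of the geometry. With B3LYP-D3(BJ)/def2-SVP as the reference, ωB97X-D/def2-SVP//B3LYP-D3(BJ)/def2-SVP gives a barrier, counted from the separated molecules, that is 3.7 kcal/mol higher, in electronic energy in the gas phase.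

How high is each barrier, then? Level after level on the same structures (the saddle point and the minima on both sides, from B3LYP-D3(BJ)/def2-SVP), the barrier in electronic energy above the separated molecules in the gas phase reads 17.2 kcal/mol at B3LYP-D3(BJ)/def2-SVP, 16.6 kcal/mol at B3LYP-D3(BJ)/6-31G(d), 21.9 kcal/mol at B3LYP-D3(BJ)/def2-TZVP, 20.2 kcal/mol at M06-2X/6-31G(d) and 20.9 kcal/mol at ωB97X-D/def2-SVP.

Now the energy of the whole step, in the same order of levels. I start with a reaction energy of -32.1 kcal/mol at B3LYP-D3(BJ)/def2-SVP in the gas phase, in electronic energy, between the separate, relaxed molecules of the two sides. Then comes a reaction energy of -31.5 kcal/mol at B3LYP-D3(BJ)/6-31G(d)//B3LYP-D3(BJ)/def2-SVP in the gas phase, in electronic energy, between the separate, relaxed molecules of the two sides. Next stands a reaction energy of -24.5 kcal/mol at B3LYP-D3(BJ)/def2-TZVP//B3LYP-D3(BJ)/def2-SVP in the gas phase, in electronic energy, between the separate, relaxed molecules of the two sides. The calculation then has a reaction energy of -37.2 kcal/mol at M06-2X/6-31G(d)//B3LYP-D3(BJ)/def2-SVP in the gas phase, in electronic energy, between the separate, relaxed molecules of the two sides. I close the list with a reaction energy of -37.9 kcal/mol at ωB97X-D/def2-SVP//B3LYP-D3(BJ)/def2-SVP in the gas phase, in electronic energy, between the separate, relaxed molecules of the two sides. Outside that comparison, ωB97M-V/def2-TZVP, which benchmarks usually find more accurate, gives this step a barrier of 24.1 kcal/mol and a reaction energy of -31.7 kcal/mol on the same geometries.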